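What could the forecaster see? Two drawn molecules, the product, the bonds that change, the level and the medium. What could it not see? Any number at all. I keep that in mind and start where it started, at the structures.

I name the players. Partner A is `[N-:5]=[N+:3]=[CH:8]c1ccccc1`, which bears N3, N5 and C8, and partner B is `[CH2:9]=[CH:4]SC`, which bears C4 and C9. In partner A, C8 carries a phenyl ring and a hydrogen, N3 sits in the middle, N5 is the end of the chain. In partner B, C4 carries the methylthio group and C9 is the methylene end. The whole change is `c1ccc([CH:8]=[N+:3]=[N-:5])cc1.CS[CH:4]=[CH2:9]>>CS[C@H:4]1[N:5]=[N:3][C@H:8](c2ccccc2)[CH2:9]1`. Two bonds form: C8-C9 forms, and N5-C4 forms. The product `CS[C@@H:4]1[CH2:9][C@@H:8](c2ccccc2)[N:3]=[N:5]1` is a ring of five atoms with a nitrogen-nitrogen double bond in it. C9-C4 drops to a single bond, and so does N3-C8.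

Now the forecast, in my own words. The forecaster reasoned that sulfur pushes electron density into the alkene, so that C9 would be the end that takes the bond from C8. It reasoned that positive charge would build on C4 as that bond grows. The forecaster thought that the lone pair of the methylthio group would steady this charge, so that N5 would feel no hurry to close onto C4. It therefore expected an ordinary forming carbon-carbon distance for C8-C9 and expected a clearly longer distance for N5-C4. On the barrier, the forecaster argued that phenyl conjugation should steady partner A and make the climb costlier. It thought that the alkene would not be activated toward this dipole. It reasoned that joining two molecules should cost entropy on top of the electronic climb. As for the position, the forecaster pictured both forming bonds as still long and the reactants as not much distorted, so it expected an early transition state.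

That is the forecast. I turn to the calculation and take the geometry before anything else. The reacting atoms form a ring of five atoms at the saddle point, and the path runs in one stage. I look at the carbon-carbon contact. The optimised structure has C8-C9 at 2.18 Å at the transition state. The forecast of 2.25 Å for C8-C9 is 0.07 Å longer than the calculated value and counts as a hit. I go on to the nitrogen-carbon contact. Here the saddle point shows N5-C4 at 2.31 Å. On this distance, the forecast of 2.70 Å for N5-C4 is 0.39 Å longer than the calculated value.

Next I want to know what the saddle point costs each molecule. I need a convention for that: the level is ωB97M-V/def2-TZVP//B3LYP-D3(BJ)/def2-SVP in the gas phase and the energies are given in free energy (harmonic, 1 M), unless something else is named; a barrier is counted from the separated molecules. I split the electronic climb into its parts. The 20.9 kcal/mol of electronic energy to distort partner A, the 6.6 kcal/mol of electronic energy to distort partner B and the electronic interaction energy of -15.8 kcal/mol between them add up to the barrier of 11.7 kcal/mol in electronic energy above the separated molecules at B3LYP-D3(BJ)/def2-SVP in the gas phase. I commit to that and move to the quantity that was asked for. Computed for this step is a 27.4 kcal/mol barrier in free energy (harmonic, 1 M) above the separated molecules at ωB97M-V/def2-TZVP//B3LYP-D3(BJ)/def2-SVP in the gas phase. For this height, the blind forecast of 27.0 kcal/mol for the barrier in free energy (harmonic, 1 M) above the separated molecules at ωB97M-V/def2-TZVP//B3LYP-D3(BJ)/def2-SVP in the gas phase lies 0.4 kcal/mol under the calculated value and counts as a hit.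

One question is left: where on the way from reactants to product does the saddle point stand? I need bond orders for that, and a word on what they are: bond orders are Wiberg bond orders in the IAO basis and charges are IAO charges, at B3LYP-D3(BJ)/def2-SVP. In bond order, C8-C9 has made 38% of its change in bond order at the transition state, and N5-C4 has made 30% of its change in bond order. I also note that the two forming bonds have made 34% of their change in bond order on average. The blind forecast that the transition state would be early holds: the transition state is early.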